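`O=[C:2]1[CH2:7][C@@:6](c2ccccc2)(c2ccc(Br)cc2)[O:3]1>>O=[C:2]=[O:3].Brc1ccc([C:6](c2ccccc2)=[CH2:7])cc1`

`O=[C:2]1[CH2:7][C@:6](c2ccccc2)(c2ccccc2F)[O:3]1>>O=[C:2]=[O:3].Fc1ccccc1[C:6](c1ccccc1)=[CH2:7]`

Read from left to right, both reactions drawn here are of one class: each is a loss of carbon dioxide from a beta-lactone ([2+2] cycloreversion to an alkene).

What stays the same in the 4-bromophenyl member and the 2-fluorophenyl member is the ring that opens and the set of atoms that carry the change. Each reactant is a beta-lactone, a four-membered ring of three carbons and one oxygen. Going round that ring, C2 is the carbonyl carbon, bonded to O3 and to C7; C7 is a methylene carbon; C6 is bonded to C7 and to O3 and carries two aryl groups, one of them a plain phenyl group in both reactions. Two ring bonds break as drawn, C7-C2 and C6-O3, and no bond forms between atoms that stood apart. C7-C6 rises to a double bond, and O3-C2 rises to a double bond.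

The one group that is changed is the second aryl group on C6, a ring atom that loses a bond. In the 4-bromophenyl member, bromine stands on the ring carbon opposite the one attached to C6. In the 2-fluorophenyl member, fluorine stands on the ring carbon adjacent to the one attached to C6. The aryl group therefore sits directly on a reacting atom, and each halogen stands on that group's ring, outside the reacting atoms. Both reactions give carbon dioxide, built from C2, O3 and the carbonyl oxygen, and an alkene in which C6 keeps both aryl groups and C7 is a methylene end.

Each structure is the one optimised in the gas phase, and the solvent model is laid on it by a single point; the two barriers have one kind of zero: the reactant at its lowest located minimum; the numbers compared are electronic energies at B3LYP-D3(BJ)/def2-SVP; no lower barrier is named where the two lie within 1.0 kcal/mol.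

The barriers in the gas phase are 27.2 kcal/mol for the 4-bromophenyl member and 29.7 kcal/mol for the 2-fluorophenyl member; the 4-bromophenyl member's is the lower by 2.5 kcal/mol.

In a conductor-like polarizable continuum model of toluene one finds a barrier of 23.7 kcal/mol for the 4-bromophenyl member and of 26.0 kcal/mol for the 2-fluorophenyl member; the 4-bromophenyl member's is the lower by 2.3 kcal/mol.

From the gas phase to the conductor-like model of toluene the 4-bromophenyl member's barrier moves by -3.5 kcal/mol and the 2-fluorophenyl member's by -3.7 kcal/mol; the gap between the two, counted as the 2-fluorophenyl member's barrier less the 4-bromophenyl member's, changes from +2.5 kcal/mol to +2.3 kcal/mol, by 0.2 kcal/mol.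

For the 196 pairs counted in this class, which 106 reactions make up, the median size of a barrier's move is 2.2 kcal/mol, that of a gap's move 0.8 kcal/mol; 1.6 kcal/mol or less holds for eight of ten gaps; among the 151 pairs with a called gap in the gas phase the order is the same in the conductor-like model of toluene for 145, the other way round for none and too close to call for 6; the count holds this pair too.

With a further pair of the class in view, the gap in the conductor-like model of toluene is usually found within 1.6 kcal/mol of the gap in the gas phase; a barrier by itself moves by 2.2 kcal/mol in the median, at least twice as far as a gap (0.8 kcal/mol); what is counted is how the change of medium carries through a pair, not the error of the continuum model.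

The gap of this pair moves by 0.2 kcal/mol, which lies within the 1.6 kcal/mol of eight in ten; the order of the two holds, with the 4-bromophenyl member the lower in the gas phase as in the conductor-like model of toluene.

How often such an estimate holds was counted on some computed cases of the class; for further cases it may hold less often.

The gas-phase barriers are better taken from ωB97M-V/def2-TZVP, which on the same geometries gives 34.8 kcal/mol for the 4-bromophenyl member and 36.8 kcal/mol for the 2-fluorophenyl member.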